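Student: For `COC[NH2+:6][BH3-:3].C/[N:7]=[CH:9]/c1ccoc1>>COC[NH:6][BH2:3].C[NH:7][CH2:9]c1ccoc1`, how high is the barrier, and what does the transition state look like?

Tutor: On seeing the structures, the forecaster thought that H3 would leave B3 as a hydride bound for C9 and that H6 would leave N6 as a proton bound for N7. As drawn, from left to right, this step is a transfer of two hydrogens from an amine borane to an imine. Partner A is `[BH3-:3][NH2+:6]COC`, which bears H6, H3, B3 and N6, and partner B is `C/[N:7]=[CH:9]/c1ccoc1`, which bears N7 and C9. Read the drawing with me. N6 bears a methoxymethyl group, C9 bears a furan ring, and N7 bears a methyl group. H6-N7 and H3-C9 form, H6-N6 and B3-H3 break, and C9-N7 drops to a single bond.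

The forecaster reasoned that the furan ring would delocalize charge as the hydride arrived at C9. It judged the imine a reasonably activated acceptor. It thought that bringing two molecules together would add a further cost in free energy to the electronic barrier. It inferred its value for the barrier from those two parts. The forecaster expected the hydride transfer to lead and the proton transfer to lag. It expected B3-H3 to be stretched more than H6-N6 at the saddle point. It reasoned that the proton would follow once N7 had gained basicity. The forecaster concluded that partial breaking and forming at both ends would balance and place the transition state centrally.

Now to the calculation, beginning with the height of the climb. Unless the sentence names something else, read every energy as free energy (harmonic, 1 M) at ωB97M-V/def2-TZVP on geometries from B3LYP-D3(BJ)/def2-SVP in the gas phase and every barrier as measured from the separated molecules. Electronic energy comes first, with a barrier that comes to 8.0 kcal/mol above the separated molecules, in electronic energy at B3LYP-D3(BJ)/def2-SVP in the gas phase. Free energy then gives a barrier that comes to 23.7 kcal/mol above the separated molecules, in free energy (harmonic, 1 M) at ωB97M-V/def2-TZVP//B3LYP-D3(BJ)/def2-SVP in the gas phase. The blind forecast of 30.0 kcal/mol for the barrier in free energy (harmonic, 1 M) above the separated molecules at ωB97M-V/def2-TZVP//B3LYP-D3(BJ)/def2-SVP in the gas phase turned out 6.3 kcal/mol too high. The full step comes with a reaction energy that comes to -22.5 kcal/mol between the separate, relaxed molecules of the two sides, in free energy (harmonic, 1 M) at ωB97M-V/def2-TZVP//B3LYP-D3(BJ)/def2-SVP in the gas phase.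

What does reaching the saddle point cost each molecule? The electronic distortion energy of partner B at B3LYP-D3(BJ)/def2-SVP in the gas phase, 8.5 kcal/mol, is smaller than that of partner A, 37.6 kcal/mol. Against that stands an electronic interaction energy of -38.2 kcal/mol between the two distorted partners at the transition state at B3LYP-D3(BJ)/def2-SVP in the gas phase.

Next, the motion itself. The path has a single stage. The optimised saddle point has a single imaginary frequency of 1209i cm-1. H6-N6 makes up 48% of the stretching of the four forming and breaking bonds in the imaginary mode, and H6-N7 makes up 39% of the stretching of the four forming and breaking bonds in the imaginary mode.

Turn to the bond that holds H6 on the donor nitrogen. The path opens with an H6-N6 distance of 1.05 Å at the reactant end of the path, and the saddle point has an H6-N6 distance of 1.34 Å at the transition state. The forecast of 1.15 Å for H6-N6 turned out 0.19 Å too short.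

The boron end comes next. Here the path opens with a B3-H3 distance of 1.23 Å at the reactant end of the path, and the saddle point has a B3-H3 distance of 1.32 Å at the transition state. The forecast of 1.40 Å for B3-H3 turned out 0.08 Å too long, which counts as a hit. But the forecast that B3-H3 would be stretched more than H6-N6 does not hold: H6-N6 has lengthened more.

On the receiving molecule, the two forming bonds show an H6-N7 distance of 1.25 Å and an H3-C9 distance of 1.71 Å.

That leaves the overall look of the saddle point, and for that we ask how far each bond has come. The charges are IAO charges and the bond orders are of Wiberg's kind, in the IAO basis, at B3LYP-D3(BJ)/def2-SVP. H6-N7 has covered 47% of the way to its product bond order at the transition state, and H6-N6 has covered 48% of the way to its product bond order. H3-C9 has covered 24% of the way to its product bond order, and B3-H3 has covered 29% of the way to its product bond order. The forecast that the hydride transfer would lead does not hold: the proton transfer is further along. On average the four forming and breaking bonds stand at 37% of their change in bond order. The blind forecast that the transition state would be central does not hold: the saddle point is early.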